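The groups on the reacting atoms can be read off the drawing: `COc1cccc([C:6]#[N+:5][CH2-:3])c1.C[N:1]=[CH2:2]>>COc1cccc([C:6]2=[N:5][CH2:3][N:1](C)[CH2:2]2)c1`. C6 bears the aryl ring, whose methoxy group stands meta to C6, and C6 is triply bonded to N5, which carries the formal plus charge. N5 is joined to C3, a methylene end with the formal minus charge. In the other molecule, C2 is a methylene end, double-bonded to N1, and N1 bears a methyl group.

Which bonds must change? Two bonds form, C6-C2 and C3-N1, while C6-N5 drops to a double bond and C2-N1 drops to a single bond. The drawn product holds a five-membered ring, with the aryl ring on C6 and the methyl group on N1. The step drawn here, read from left to right, is a 1,3-dipolar cycloaddition of a nitrile ylide to an imine.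

How high is the barrier on the way to that ring? The saddle point and the minima on both sides were optimised at B3LYP-D3(BJ)/def2-SVP, and each other level named below is a single point on those structures. The setting, unless another is named: electronic energy, B3LYP-D3(BJ)/def2-SVP, the gas phase, with a barrier measured from the separated molecules. For this step the calculation gives a 2.4 kcal/mol barrier at B3LYP-D3(BJ)/def2-SVP in the gas phase, in electronic energy, above the separated molecules.

How much energy does the step set free? The two sides are separated by a reaction energy of -65.4 kcal/mol at B3LYP-D3(BJ)/def2-SVP in the gas phase, in electronic energy, between the separate, relaxed molecules of the two sides.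

What becomes of these two numbers on the same structures at another level? Start with the level that keeps the basis set of the optimisation, ωB97X-D/def2-SVP. Its single point yields a 4.6 kcal/mol barrier at ωB97X-D/def2-SVP//B3LYP-D3(BJ)/def2-SVP in the gas phase, in electronic energy, above the separated molecules. For the two sides it yields a reaction energy of -74.3 kcal/mol at ωB97X-D/def2-SVP//B3LYP-D3(BJ)/def2-SVP in the gas phase, in electronic energy, between the separate, relaxed molecules of the two sides. Going from B3LYP-D3(BJ)/def2-SVP to ωB97X-D/def2-SVP//B3LYP-D3(BJ)/def2-SVP, in electronic energy in the gas phase, raises the barrier, counted from the separated molecules, by 2.2 kcal/mol.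

What does a level with another functional and another basis set give? The next single point is at M06-2X/6-31G(d). Here the saddle point stands at a 3.0 kcal/mol barrier at M06-2X/6-31G(d)//B3LYP-D3(BJ)/def2-SVP in the gas phase, in electronic energy, above the separated molecules. The two sides are separated by a reaction energy of -73.5 kcal/mol at M06-2X/6-31G(d)//B3LYP-D3(BJ)/def2-SVP in the gas phase, in electronic energy, between the separate, relaxed molecules of the two sides. Going from B3LYP-D3(BJ)/def2-SVP to M06-2X/6-31G(d)//B3LYP-D3(BJ)/def2-SVP, in electronic energy in the gas phase, moves the barrier, counted from the separated molecules, by 0.6 kcal/mol: the two values count as about the same.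

One level remains, with a third basis set: PBE0-D3(BJ)/def2-TZVP. What does it make of the saddle point? This single point returns a 2.4 kcal/mol barrier at PBE0-D3(BJ)/def2-TZVP//B3LYP-D3(BJ)/def2-SVP in the gas phase, in electronic energy, above the separated molecules. For the two sides it returns a reaction energy of -71.6 kcal/mol at PBE0-D3(BJ)/def2-TZVP//B3LYP-D3(BJ)/def2-SVP in the gas phase, in electronic energy, between the separate, relaxed molecules of the two sides. Going from B3LYP-D3(BJ)/def2-SVP to PBE0-D3(BJ)/def2-TZVP//B3LYP-D3(BJ)/def2-SVP, in electronic energy in the gas phase, moves the barrier, counted from the separated molecules, by 0.0 kcal/mol: the two values count as about the same.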